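`C1=C2[C@H](C(=O)CC1=O)C[C@H:8]([C@@H:1]1[CH2:7][CH2:6][C@@H:3]([CH2:4][CH2:5]1)[CH2:2]CC)CC2`

The part that moves is the cyclohexane ring C3-C6-C7-C1-C5-C4, and here it is in the whole molecule: `C1=C2[C@H](C(=O)CC1=O)C[C@H:8]([C@@H:1]1[CH2:7][CH2:6][C@@H:3]([CH2:4][CH2:5]1)[CH2:2]CC)CC2`. Look first at what hangs on that ring. It carries only two substituents, on opposite corners: C3 holds a propyl chain through C2, and C1 holds C8. The other ring atoms, C4, C5, C6 and C7, are plain methylene groups. C8 belongs to a separate ring, fused to a further ring, and that fused pair holds an alkene and two ketones, with a methylene group between the ketone carbons. The propyl chain and the fused rings are joined only through the cyclohexane. C1 and C3 are both stereocentres, and the drawing fixes how they relate. For anyone planning analogues, the interest lies in where the fused rings ride as the cyclohexane folds beneath them.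

The step is a cyclohexane ring leaving its chair. The drawing leaves several things open. In the starting chair, which way does each substituent point, the chain on C3 and the fused rings on C1? Is this chair the lower of the two available to the ring? What form does the ring reach when it leaves, and how does its pucker compare along the way? How much energy does the step take in each direction, and where does it end relative to the start?

Both energies and geometries rest on OrbMol v2 (a neural network potential). Take the starting chair first. The chair is the one in which C2 on C3 is equatorial and C8 on C1 is axial. Whether this chair is the lower of the two was not computed. From the chair the ring moves to a boat-like form. The total pucker of the ring reads 0.57 Å at the transition state, against 0.54 Å in the chair and 0.77 Å in the boat-like form. Those are the shapes at the three points. The potential mimics ωB97M-V with def2-TZVPD. The energies come next, read along the same path. Energies are gas-phase electronic energy, counted from the first minimum. The step takes a climb of 7.1 kcal/mol to the saddle point. A single initial conformer underlies the barrier. The end lies 1.9 kcal/mol above the start. The boat-like form faces 5.2 kcal/mol for the reverse step. The step ends short of the opposite chair, which was left out.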